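Which groups sit at the reacting atoms? In `N#CC[C:5]#[N+:8][S-:6]`, C5 carries a cyanomethyl group, a methylene that bears the cyano group, and is triply bonded to N8. N8 carries S6, with the formal positive charge on N8 and the formal negative charge on S6. In `COC[C:9](c1ncco1)=[O:4]`, C9 is the carbonyl carbon, double-bonded to O4. It carries a methoxymethyl group and an oxazole ring, joined through the ring carbon that stands between the ring nitrogen and the ring oxygen. The product is `COC[C@:9]1(c2ncco2)[C:5](CC#N)=[N:8][S:6][O:4]1`.

As drawn, from left to right, this step is a 1,3-dipolar cycloaddition of a nitrile sulfide to a carbonyl group. This way round is one of two ways in which these two partners could add; calculation alone does not settle which way such partners take in an experiment.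

Which bonds change? Two bonds form. C5-C9 joins the carbon of the nitrile sulfide to the carbonyl carbon, and S6-O4 joins the sulfur to the carbonyl oxygen. C9-O4 drops to a single bond. C5-N8, a triple bond in the nitrile sulfide, is drawn as a double bond in the product, where N8 and S6 carry no formal charge.

What does the product hold that neither partner has? It holds a five-membered ring, running C9, C5, N8, S6, O4 and back to C9. C9 has four different substituents in the product, and the drawing fixes one configuration there.

All barriers rest on electronic energies from B3LYP-D3(BJ)/def2-SVP; nothing was optimised in a solvent model: the gas-phase geometries are kept, and the energy in such a model is computed on them as they are; as its zero a barrier has the separated molecules. This step has a barrier of 5.1 kcal/mol in the gas phase and one of 12.9 kcal/mol in a conductor-like polarizable continuum model of acetonitrile: a change of +7.8 kcal/mol. In the class as counted, 49 steps, the shift of the barrier has +3.8 kcal/mol as its median and +2.1 kcal/mol to +5.4 kcal/mol as the span of eight in ten; this step, itself not counted, lies above that span; most steps with a note of their own were left out of such counts, and so was this one. When a further step of the class is taken up, its barrier in the gas phase plus 3.8 kcal/mol stands for the one in the conductor-like model of acetonitrile; the margin that goes with the estimate is 1.7 kcal/mol (so far does the span reach from its median); no error of a continuum model is in that margin, only the spread of the shift. Carried out on this step, the rule gives 5.1 kcal/mol plus 3.8 kcal/mol, that is 8.9 kcal/mol; the barrier computed in the conductor-like model of acetonitrile is 12.9 kcal/mol; the gap, 4.0 kcal/mol, lies outside the margin; the barrier in the gas phase, left as it is, lies 7.8 kcal/mol from the value computed in the conductor-like model of acetonitrile.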